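Bonds to make and break, read straight off the drawn reaction: `C[C:2]#[N+:3][N-:4][C:9](C1CCCC1)=[CH2:8]>>C[C:2]1=[N:3][N:4]=[C:9](C2CCCC2)[CH2:8]1`. As drawn, from left to right, this step is a 1,5-electrocyclisation of an N-vinyl nitrile imine.

C2-C8 is the one bond that forms, and nothing on the drawing breaks outright. Everything else here is a change of bond order. C2-N3 is a triple bond on the left and a double bond on the right. C9-C8 drops to a single bond. N4-C9 rises to a double bond. N4-N3 is a single line on both sides of the arrow, so the drawing alone shows no change there.

Now the reactant, for my own map of it. The atoms that matter form an open chain, in the order C2, N3, N4, C9, C8. C2 is one end of that chain and carries a methyl group. N3 has the formal plus charge and N4 the formal minus charge, and neither nitrogen has a substituent. The molecule is neutral overall, drawn with its charges separated. C9 carries the cyclopentyl ring. C8 is the other end of the chain, a bare methylene end with two hydrogens. So the bond that forms joins the two ends of the chain. No hydrogen changes place: the methyl group and the cyclopentyl ring come through the step as drawn, and C8 has two hydrogens on both sides.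

What is new in the product is a five-membered ring of three carbons and two nitrogens, with no formal charge on any atom. C2 now bears its methyl group, its double bond to N3 and the new bond to C8, and C8 is a ring methylene.

Barriers from the reactant at its lowest located minimum, in electronic energy, in the gas phase, on geometries optimised at B3LYP-D3(BJ)/def2-SVP. -1.3 kcal/mol: by so much this step's barrier moves from B3LYP-D3(BJ)/def2-SVP, 17.9 kcal/mol, to B3LYP-D3(BJ)/def2-TZVP, 16.6 kcal/mol. Eight of ten of the 100 steps of its class computed alike show a move between -1.5 kcal/mol and -0.8 kcal/mol, with a median of -1.2 kcal/mol: this step lies inside that span. For a next step of this class computed alike: add the class's median to the barrier at B3LYP-D3(BJ)/def2-SVP and allow for 0.4 kcal/mol: in eight of ten or more of these steps the sum lay that near the barrier at B3LYP-D3(BJ)/def2-TZVP. This step's own sum, 16.7 kcal/mol, misses its barrier at B3LYP-D3(BJ)/def2-TZVP by 0.1 kcal/mol: within the allowance; taken as it is, the barrier at B3LYP-D3(BJ)/def2-SVP misses that at B3LYP-D3(BJ)/def2-TZVP by 1.3 kcal/mol; this step is itself among the 100 steps counted.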